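Question: what numbers can stand for the barrier when `c1ccc(-[c:9]2[cH:2][cH:1][cH:5]o2)cc1` adds `[CH2:7]=[CH2:8]` to give `C1=C[C@@]2(c3ccccc3)CC[C@@H]1O2`, and how high is each?

Read the structures as drawn. C9 and C5 are the two carbons next to the oxygen of the oxygen-containing ring. C9 bears a phenyl group, C5 a hydrogen. The other molecule has two methylene ends, C7 and C8, and no further group. C9-C7 forms and C5-C8 forms. C9-C2 drops to a single bond, as does C1-C5, and C7-C8 drops to a single bond too, while C2-C1 rises to a double bond. The reacting atoms make a ring of six atoms at the saddle point, and the oxygen ends up as a bridge.

The forecaster reasoned that the oxygen-containing ring would give up its cyclic stabilisation on the way to the adduct. The barrier should therefore lie above that of an open-chain diene, and the energy released should be smaller. The forecaster thought that the phenyl group would lose its conjugation once C9 becomes tetrahedral, but that it could steady the developing character at C9. It reasoned that the plain alkene would bring no help of its own.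

For the energies, barriers are counted from the separated molecules; unless something else is named they are given in electronic energy, in the gas phase, at ωB97M-V/def2-TZVP//B3LYP-D3(BJ)/def2-SVP. The saddle point then stands at a barrier in electronic energy above the separated molecules at ωB97M-V/def2-TZVP//B3LYP-D3(BJ)/def2-SVP in the gas phase that comes to 23.0 kcal/mol. The blind forecast of 28.0 kcal/mol for the barrier in electronic energy above the separated molecules at ωB97M-V/def2-TZVP//B3LYP-D3(BJ)/def2-SVP in the gas phase came out 5.0 kcal/mol too high. Across the whole step the calculation finds a reaction energy in electronic energy between the separate, relaxed molecules of the two sides at ωB97M-V/def2-TZVP//B3LYP-D3(BJ)/def2-SVP in the gas phase that comes to -13.3 kcal/mol. On this second quantity, the blind forecast of -12.0 kcal/mol for the reaction energy in electronic energy between the separate, relaxed molecules of the two sides at ωB97M-V/def2-TZVP//B3LYP-D3(BJ)/def2-SVP in the gas phase came out 1.3 kcal/mol too high, which counts as a hit.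

Now the kind of energy changes while the saddle point stays the same. With vibrations at rest included, going from electronic energy to electronic energy with zero-point energy at B3LYP-D3(BJ)/def2-SVP in the gas phase raises the barrier, counted from the separated molecules, by 1.8 kcal/mol. For the thermal step, going from electronic energy to enthalpy at B3LYP-D3(BJ)/def2-SVP in the gas phase moves the barrier, counted from the separated molecules, by 0.6 kcal/mol, which counts as about the same. The next kind is a barrier in free energy (harmonic, 1 atm) above the separated molecules at ωB97M-V/def2-TZVP//B3LYP-D3(BJ)/def2-SVP in the gas phase that comes to 36.3 kcal/mol. Treating the low modes differently gives a barrier in free energy (low modes after Grimme, 1 atm) above the separated molecules at ωB97M-V/def2-TZVP//B3LYP-D3(BJ)/def2-SVP in the gas phase that comes to 36.5 kcal/mol. The standard state of a free energy for dissolved species is a fixed concentration of one mole per litre for every species, in place of a fixed gas pressure. In that standard state one obtains a barrier in free energy (harmonic, 1 M) above the separated molecules at ωB97M-V/def2-TZVP//B3LYP-D3(BJ)/def2-SVP in the gas phase that comes to 34.5 kcal/mol.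

Last, the starting point of the count. The two partners can form a complex, and from it the same saddle point has a barrier in electronic energy above the complex of the two partners at ωB97M-V/def2-TZVP//B3LYP-D3(BJ)/def2-SVP in the gas phase that comes to 25.7 kcal/mol.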